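Begin at the reactant end of the path, before any bond has started to change. The reaction as drawn is `O=c1o[cH:9][c:5](-c2ccccc2)[cH:6][cH:7]1.CC(=O)[C:3]#[CH:1]>>CC(=O)[C:3]1=[CH:1][C@H:7]2C(=O)O[C@@H:9]1[C:5](c1ccccc1)=[CH:6]2`. The step drawn here, read from left to right, is a Diels-Alder reaction of a 2-pyrone with an alkyne.

What are the two molecules? The first is `O=c1[cH:7][cH:6][c:5](-c2ccccc2)[cH:9]o1`, a six-membered lactone. Its ring has an oxygen, a carbonyl carbon bonded to that oxygen, and the four carbons C7, C6, C5 and C9. Drawn with localised bonds, it has the double bonds C7-C6 and C5-C9, linked through the single bond C6-C5. This stretch of four carbons is the diene. The second molecule is `[CH:1]#[C:3]C(C)=O`, whose triple bond is C1-C3.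

What sits on and next to these carbons? C7 carries a hydrogen and is bonded to the lactone carbonyl carbon. C9 carries a hydrogen and is bonded to the ring oxygen. C6 carries a hydrogen. C5 carries the phenyl group and stands next to C9. In the alkyne, C1 is the terminal carbon and carries a hydrogen, while C3 carries the acetyl group.

Which bonds form, and which break? Two bonds form. C7-C1 is a new bond from the diene end beside the lactone carbonyl carbon to the terminal alkyne carbon. C9-C3 is a new bond from the diene end beside the ring oxygen to the carbon with the acetyl group. No bond breaks.

Which bonds change their order? C6-C5 rises to a double bond. C7-C6 drops to a single bond, and C5-C9 drops to a single bond as well. C1-C3 drops from a triple bond to a double bond. The phenyl ring, the acetyl group and the lactone carbonyl group are drawn alike at both ends.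

What does the product look like? `CC(=O)[C:3]1=[CH:1][C@@H:7]2[CH:6]=[C:5](c3ccccc3)[C@H:9]1OC2=O` is a bridged bicyclic lactone with C7 and C9 as its bridgeheads, each still carrying its hydrogen. Three bridges of two atoms each run between them. One is C1 and C3, joined by a double bond, with the acetyl group on C3. Another is C6 and C5, joined by a double bond, with the phenyl group on C5. The third is the lactone carbonyl carbon and the ring oxygen. C9 is now bonded to C3, C5 and the ring oxygen.

How far a bond has come means the share that it has made of its change in Wiberg bond order between the path's two ends; energies are electronic, at B3LYP-D3(BJ)/def2-SVP, in the gas phase, counted from the complex of the two partners. 23.9 kcal/mol is the barrier, -33.1 kcal/mol the reaction energy. At the saddle point C7-C1 measures 2.13 Å (bond order 0.38) and C9-C3 measures 2.29 Å (bond order 0.29). On the mean the two forming bonds have come 34% of their way at the saddle point; the 157 steps of its class computed alike show a median of 33%, eight of ten between 31% and 35%: this step lies at the upper edge of that span, within a point of its end. Cut in two at their median reaction energy, -31.9 kcal/mol, these steps part so: the more downhill half has its saddle points at a median of 32%, the other half at 34%: in this class the bonds have come less far at the saddle points of the more downhill steps; this step is of the more downhill half. Three classes computed alike, in the order of their median reaction energies, each with that median and with the median of how far the bonds have come at its saddle points: a hydroboration of an alkyne by a free monomeric borane, boron and hydrogen adding to one side over four centres, 52 steps: -48.6 kcal/mol, 28%; this step's class, 157 steps: -31.9 kcal/mol, 33%; a loss of carbon monoxide from a furan-2,3-dione to an alpha-oxoketene, 307 steps: +19.0 kcal/mol, 68%. Eight of ten or more of the steps of this step's class keep within 2 points of its median; allow for as much on a next step of the class; less far the more downhill that next step is.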